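`N#CC[N:7]=[N+:2]=[N-:9].CCO[C:3]#[CH:8]`

Two bonds have to be made: N7-C3 forms and N9-C8 forms. No bond of either partner is lost outright. The azide is `N#CC[N:7]=[N+:2]=[N-:9]` and the alkyne is `CCO[C:3]#[CH:8]`; the product is `CCO[c:3]1[n:7](CC#N)[n:2][n:9][cH:8]1`. In the azide, N7 is the nitrogen that carries the cyanomethyl group, N2 is the central nitrogen with the formal positive charge, and N9 is the terminal nitrogen with the formal negative charge. In the alkyne, C3 carries the ethoxy group and C8 carries the hydrogen. The substituted nitrogen therefore meets the substituted carbon, and the terminal nitrogen meets the terminal carbon. The drawn triple bond C3-C8 remains as a ring bond of the product, and the three nitrogen atoms stay linked in their original sequence. Joining the two ends of the azide to the two carbons of the alkyne closes a ring of five atoms, N7, N2, N9, C8 and C3, with the ethoxy group and the cyanomethyl group on neighbouring ring positions.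

The drawn structures leave several things open. How high is the barrier? Where on the path does the transition state lie? How far has each of the two new bonds come at that place? Does the path pass through one stage or through several?

Two conventions are needed to follow the path. For the energies, energies are given in electronic energy at B3LYP-D3(BJ)/def2-SVP in the gas phase, unless something else is named, and a barrier is counted from the complex of the two partners. For the bonding, by bond order is meant the Wiberg bond order in the IAO basis, by charge the IAO charge.

The place to begin is the reactant end of the path, and the quantities to look at are the two distances between the partners, from N7 to C3 and from N9 to C8, each with its bond order. The calculation finds that 1% into the stretch of the path in which the bonds change, the electronic energy at B3LYP-D3(BJ)/def2-SVP in the gas phase stands at 12.6 kcal/mol above the complex of the two partners; N7-C3 is 2.40 Å long (bond order 0.08), N9-C8 is 2.59 Å long (0.06).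

The next thing to look for is the top of the energy profile, and again the two contacts between the azide and the alkyne are what to read there. In the optimised path, 27% into that stretch the energy stands at 18.0 kcal/mol; N7-C3 is 2.14 Å long (bond order 0.26), N9-C8 is 2.29 Å long (0.26). The reacting atoms form a ring of five atoms at this saddle point. On the location of the summit, judged by how far the bond changes have come, the transition state is early.

The two ends of the ring differ in their substituents. N7 and C3 each carry a group, while N9 and C8 are the terminal atoms of their partners. Which of the two contacts has come further at the summit? According to the computed bond orders, at the transition state, N7-C3 and N9-C8 are about equally far along.

What remains of the path is the stretch toward the product, and the question here is whether any intermediate interrupts it. As to the overall form of the profile, the path runs in one stage.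

The last question is the height of the climb. The path's own summit corresponds to a barrier of 18.0 kcal/mol in electronic energy above the complex of the two partners at B3LYP-D3(BJ)/def2-SVP in the gas phase. A single-point energy on the same geometries yields a barrier of 21.6 kcal/mol in electronic energy above the complex of the two partners at ωB97M-V/def2-TZVP//B3LYP-D3(BJ)/def2-SVP in the gas phase.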